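The bonds that have to be made and changed are read from `C[CH:6]=[C:1]=O.FC[CH:2]=[O:7]>>C[C@@H:6]1[C:1](=O)[O:7][C@H:2]1CF`. C6-C2 forms and C1-O7 forms, each joining an atom of one molecule to an atom of the other. C6-C1 drops to a single bond, and C2-O7 drops to a single bond. The ketene `C[CH:6]=[C:1]=O` supplies C6 and C1, the aldehyde `[O:7]=[CH:2]CF` supplies C2 and O7, and the single product is `C[C@@H]1C(=O)O[C@H]1CF`. The step drawn here, read from left to right, is a [2+2] cycloaddition of a ketene with a carbonyl compound to a beta-lactone.

In the ketene, C1 is the central atom of the cumulated chain: it carries a double bond to C6 and a double bond to an unlabelled oxygen, and it bears no hydrogen. C6, the other end of that carbon-carbon double bond, bears one methyl group and one hydrogen. In the aldehyde, C2 is the carbonyl carbon: it carries a double bond to O7, one hydrogen and a fluoromethyl group. The fluorine therefore stands on the carbon next to C2, and C2 itself bears none. O7 is bonded to C2 alone.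

The pairing of atoms is fixed by the drawing. C6 of the ketene goes to C2 of the aldehyde, and C1 of the ketene goes to O7 of the aldehyde. The carbon bearing the methyl group is thus joined to the carbon bearing the fluoromethyl group, and these two substituents end up on neighbouring ring atoms.

The product holds a four-membered ring. Around that ring run C6, C1, O7 and C2. C1 keeps its unlabelled oxygen, now as the carbonyl oxygen outside the ring, and O7 has become the ring oxygen of the lactone, bonded to both C1 and C2. C6 keeps its methyl group and its hydrogen, and C2 keeps its hydrogen and its fluoromethyl group. Both C6 and C2 are drawn with a defined configuration, which makes them the two stereocentres of the product. The carbon-fluorine bond stands unchanged on both sides of the arrow, as does the methyl group.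

At B3LYP-D3(BJ)/def2-SVP in the gas phase: electronic energies, counted from the complex of the two partners; a bond's progress is the share made of its change in Wiberg bond order between the path's two ends. 24.9 kcal/mol is the barrier, -29.9 kcal/mol the reaction energy. The saddle point in numbers: C6-C2 2.20 Å (bond order 0.34) and C1-O7 1.90 Å (bond order 0.35). On the mean the two forming bonds have come 34% of their way at the saddle point; the 342 steps of its class computed alike show a median of 34%, eight of ten between 29% and 41%: this step lies inside that span. Up to a reaction energy of -30.7 kcal/mol, their median, these steps make up the more downhill half, with saddle points at a median of 32%; the other half at 36%: 4 points apart, the more downhill half the less far along, but step by step the tie is weak (a correlation of +0.33 between reaction energy and progress; under +0.50): in this class the two halves do not part clearly; this step is of the less downhill half. Three classes, computed alike and ordered by their median reaction energies, each with that median and, behind it, the median of how far the bonds have come at its saddle points: 410 steps of the kind a 1,3-dipolar cycloaddition of a nitrile sulfide to an alkene: -33.6 kcal/mol, 27%; this step's own class, 342 steps: -30.7 kcal/mol, 34%; 74 steps of the kind a loss of dinitrogen from a 2,5-disubstituted tetrazole to a nitrile imine: +20.4 kcal/mol, 68%. Eight of ten or more of the steps of this step's class keep within 7 points of its median; allow for as much on a next step of the class. At the more reliable ωB97M-V/def2-TZVP the median reaction energy for the 1,3-dipolar cycloaddition of a nitrile sulfide to an alkene would be about -44 kcal/mol in place of -33.6 kcal/mol.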